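Question: in the step `CC(C)(C)[C:6]1=[CH:2][C@:11]2(Cl)[C:8](=O)[O:7][C@H:10]1[CH:3]=[CH:1]2>>O=[C:8]=[O:7].CC(C)(C)[c:6]1[cH:10][cH:3][cH:1][c:11](Cl)[cH:2]1`, which bonds are gone on the product side, which are new, and what is each molecule?

Answer: the reactant `CC(C)(C)[C:6]1=[CH:2][C@@:11]2(Cl)[CH:1]=[CH:3][C@@H:10]1[O:7][C:8]2=O` carries a chlorine atom on C11 and a tert-butyl group on C6, and the products are `O=C=O` and `CC(C)(C)c1cccc(Cl)c1`. As drawn, from left to right, this step is a retro-Diels-Alder loss of carbon dioxide from the bicyclic adduct of a 2-pyrone and an alkyne.

The reactant is a bicyclic lactone with C11 and C10 as its bridgeheads, joined by three bridges of two atoms each: C2 and C6, C1 and C3, C8 and O7. C11 holds the chlorine atom and the carbonyl carbon C8; C10 holds one hydrogen and the ring oxygen O7. C6 is bonded to C10, and C2, C1 and C3 each bear one hydrogen. Two bonds break: C11-C8 and C10-O7. C8 and O7, with the carbonyl oxygen on C8, make up the carbon dioxide, and O7-C8 rises to a double bond. The six carbons C6, C10, C3, C1, C11 and C2 make up the benzene ring of the other product, with C2 between the chlorine-bearing and the tert-butyl-bearing carbons. No product bond joins two atoms that were unbonded in the reactant. C1-C3 and C2-C6, drawn double in the reactant, become bonds of the benzene ring, and C11-C1, C11-C2, C3-C10 and C10-C6 gain double-bond character.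

The comparison is of electronic energies in the gas phase; each reaction energy is taken between the separate, relaxed molecules of the two sides; the two levels differ in how the energy is computed, not in the structures: the geometries are those of B3LYP-D3(BJ)/def2-SVP. This step's reaction energy is -47.7 kcal/mol at M06-2X/def2-TZVP and -44.8 kcal/mol at ωB97M-V/def2-TZVP, a shift of +2.9 kcal/mol. In this class, with 367 steps counted, the shift has its median at +2.7 kcal/mol; +2.4 kcal/mol to +3.2 kcal/mol holds eight of ten; among those counted, this step lies inside that span. With a further step of this class in hand, the reaction energy at ωB97M-V/def2-TZVP is estimated as the one at M06-2X/def2-TZVP plus 2.7 kcal/mol; 0.5 kcal/mol is the margin (how far that span reaches from its median); the margin is on the shift between the two levels alone, not on how accurate either level is. For this step the rule yields -47.7 kcal/mol plus 2.7 kcal/mol, that is -45.0 kcal/mol; at ωB97M-V/def2-TZVP the calculation gives -44.8 kcal/mol; the two values lie 0.2 kcal/mol apart, inside the margin.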